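A: The forecaster thought first of the ring on the left of the drawing. It judged the ring bonds short and strong. Drawn with its labels, the step is `CCOC(=O)C[c:5]1[n:1][n:9][n:3](C)[n:4]1>>CCOC(=O)C[C:5]#[N+:4][N-:3]C.[N:1]#[N:9]`. The step drawn here, read from left to right, is a loss of dinitrogen from a 2,5-disubstituted tetrazole to a nitrile imine.

B: What can be read off the drawing alone?

A: The ring has five members: C5, N1, N9, N3 and N4. The methyl group stands on N3, and C5 carries a methylene that leads to the ester group. C5-N1 breaks and N3-N9 breaks, so N1 and N9 leave as dinitrogen. On the right, C5 and N4 are drawn with a triple bond, N4 bears the formal positive charge and N3 the formal negative charge.

B: How did the forecaster get from there to a height for the climb?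

A: It reasoned that dinitrogen would supply the driving force. The forecaster argued that the price would lie in the strong ring bonds given up and in the reactive nitrile imine left behind. The forecaster thought the ester group would matter little, since one saturated carbon would insulate it from the ring.

B: And the look of the transition state?

A: The forecaster reasoned that the whole step would cost energy. It concluded that the transition state would be late, past the midpoint of the path, with both breaking bonds already stretched.

B: Did it separate the two bonds?

A: The forecaster thought the carbon end would be the more weakly held. It expected C5-N1 to stand longer than N3-N9 at the transition state. The forecaster pictured N1 and N9 starting their triple bond with N9 still tied to N3.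

B: Now to the calculation. What does it locate between the two ends?

A: The optimised saddle point has a single imaginary frequency of 432i cm-1. Along the path the bonds change in one stage.

B: Which motion does that mode carry?

A: C5-N1 makes up 84% of the stretching of the two breaking bonds in the imaginary mode; N3-N9 makes up 16% of the stretching of the two breaking bonds in the imaginary mode.

B: Take C5-N1 on its own.

A: The optimised structures have C5-N1 measuring 1.36 Å at the reactant end of the path, then C5-N1 measuring 1.80 Å at the transition state. The forecast of 2.15 Å for C5-N1 was 0.35 Å too long.

B: And the bond between the two ring nitrogens, N3-N9?

A: Here the calculation has N3-N9 measuring 1.33 Å at the reactant end of the path, then N3-N9 measuring 2.17 Å at the transition state. The forecast of 1.95 Å for N3-N9 was 0.22 Å too short.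

B: Lengths are one measure. How far have the bonds come in electronic terms?

A: By bond order is meant the Wiberg bond order in the IAO basis, by charge the IAO charge, at B3LYP-D3(BJ)/def2-SVP. The computed structure carries a C5-N1 bond order of 0.53 at the transition state and an N3-N9 bond order of 0.32. Next come a C5-N4 bond order of 1.86 and an N9-N1 bond order of 2.52.

B: Where does charge go on the nitrogen that keeps the methyl group, and on the ring carbon?

A: For that nitrogen the calculation sets N3 with a charge of 0.15 e at the reactant end of the path beside N3 with a charge of -0.18 e at the transition state. The ring carbon has C5 with a charge of 0.18 e at the reactant end of the path and C5 with a charge of 0.08 e at the transition state.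

B: And the pair that leaves as dinitrogen?

A: There the values are N9 with a charge of -0.10 e at the reactant end of the path and N9 with a charge of -0.05 e at the transition state, then N1 with a charge of -0.21 e at the reactant end of the path and N1 with a charge of -0.05 e at the transition state.

B: Put the progress of the breaking bonds in percentages.

A: C5-N1 stands at 61% of its change in bond order, and N3-N9 stands at 75% of its change in bond order. The two breaking bonds have made 68% of their change in bond order on average. The blind forecast that the transition state would be late holds: this is a late transition state.

B: That leaves the energy.

A: What follows is electronic energy at ωB97M-V/def2-TZVP on geometries from B3LYP-D3(BJ)/def2-SVP in the gas phase wherever nothing else is named, with each barrier counted from the minimum at the reactant end of the path. Computed, the step carries a 25.6 kcal/mol reaction energy in electronic energy between the minima at the two ends of the path at ωB97M-V/def2-TZVP//B3LYP-D3(BJ)/def2-SVP in the gas phase. The climb comes out as a barrier in electronic energy above the minimum at the reactant end of the path at ωB97M-V/def2-TZVP//B3LYP-D3(BJ)/def2-SVP in the gas phase that comes to 51.8 kcal/mol. The blind forecast of 42.0 kcal/mol for the barrier in electronic energy above the minimum at the reactant end of the path at ωB97M-V/def2-TZVP//B3LYP-D3(BJ)/def2-SVP in the gas phase was 9.8 kcal/mol too low.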